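Bonds to make and break in `COC(=O)[C@@H]1[C@@H](OC)[C@@H:1]2[N:9]=[N:2][C@H:3]1[CH:4]=[N:8]2>>COC(=O)[C@@H]1[C@@H](OC)[CH:1]=[N:8][CH:4]=[CH:3]1.[N:2]#[N:9]`: C3-N2 and N9-C1 break, and no pair of atoms that is apart in the adduct ends up joined. The step drawn here, read from left to right, is a retro-Diels-Alder loss of dinitrogen from the bicyclic adduct of an azine and an alkene. The reactant `COC(=O)[C@@H]1[C@@H](OC)[C@H:1]2[N:8]=[CH:4][C@@H:3]1[N:2]=[N:9]2` is a bicycle with C1 and C3 as bridgeheads, and three bridges of two atoms run between them: N9 and N2 joined by a double bond, N8 and C4 joined by a double bond, and a saturated pair of carbons, one carrying a methoxy group and the other a methyl ester group. C1 carries one hydrogen, and its ring neighbours are N9, N8 and the methoxy-bearing carbon. C3 carries one hydrogen, and its ring neighbours are N2, C4 and the ester-bearing carbon. On the product side stand two molecules. `[N:2]#[N:9]` is dinitrogen, made of N2 and N9, with N2-N9 now a triple bond. `COC(=O)[C@H]1[CH:3]=[CH:4][N:8]=[CH:1][C@@H]1OC` is a single six-membered ring with N8 as its one nitrogen. In it C1-N8 rises to a double bond, C3-C4 rises to a double bond, and N8-C4 drops to a single bond. One set of geometries, optimised at B3LYP-D3(BJ)/def2-SVP, serves both levels; a reaction energy is the difference between the separate, relaxed molecules of the two sides; all energies are electronic energies in the gas phase. This step's reaction energy reads -30.5 kcal/mol at B3LYP-D3(BJ)/def2-SVP and -36.7 kcal/mol at B3LYP-D3(BJ)/def2-TZVP, a shift of -6.2 kcal/mol. Over 538 counted steps of this class, the median shift is -5.9 kcal/mol, with eight of ten between -6.4 kcal/mol and -5.3 kcal/mol; among those counted, this step lies inside that span. On a further step of the class, take 5.9 kcal/mol off its reaction energy at B3LYP-D3(BJ)/def2-SVP to estimate the one at B3LYP-D3(BJ)/def2-TZVP, usually to within 0.6 kcal/mol (how far that span reaches from its median); that margin is on the change of level alone. On this step: -30.5 kcal/mol less 5.9 kcal/mol gives -36.4 kcal/mol, where B3LYP-D3(BJ)/def2-TZVP gives -36.7 kcal/mol, 0.3 kcal/mol away, inside the margin.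

How often such an estimate holds was counted on some computed cases of the class; for further cases it may hold less often.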